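`CC[C:5](=O)[O:4]/[CH:9]=[CH:2]\[C:8](C)=[O:1]>>CC[C:5](=O)[O:1]/[C:8](C)=[CH:2]\[CH:9]=[O:4]`

`C[C:8](=[O:1])/[CH:2]=[CH:9]\[O:4][CH:5]=O>>C/[C:8]([O:1][CH:5]=O)=[CH:2]/[CH:9]=[O:4]`

As drawn, from left to right, either reaction is a 1,5-shift of an acyl group between the two oxygens of an enol ester of a 1,3-dicarbonyl compound.

The single change between the two structures is the group on C5: an ethyl group in the ethyl member, a hydrogen atom in the hydrogen member. C5 is the carbonyl carbon of the migrating acyl group, which is a propanoyl group in the ethyl member and a formyl group in the hydrogen member. In each reactant, the ester oxygen O4 joins C5 to C9, C9 is double-bonded to C2, and C2 is joined to the ketone carbon C8, which bears a methyl group and the carbonyl oxygen O1. In both reactions, O1-C5 forms and O4-C5 breaks. Along the chain, C8-C2 rises to a double bond and C9-O4 rises to a double bond, while O1-C8 drops to a single bond and C2-C9 drops to a single bond. The varied group thus stands directly on a reacting atom, C5, which gains a bond to one oxygen and loses its bond to the other. Each product is again an enol ester: the acyl group sits on O1, C8 bears the methyl group, and C9 with O4 is an aldehyde group. The ethyl member gives a propanoate, the hydrogen member a formate.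

The kind of energy and the medium stay the same throughout: electronic energy, in the gas phase; two barriers that lie 1.0 kcal/mol or less apart count as too close to call; one set of geometries, from B3LYP-D3(BJ)/def2-SVP, serves both levels; for either member a barrier is the height above the reactant at its lowest located minimum.

The ethyl member comes to a barrier of 15.1 kcal/mol at B3LYP-D3(BJ)/def2-SVP, the hydrogen member to one of 14.5 kcal/mol: 0.6 kcal/mol apart, and so too close to call.

At B3LYP-D3(BJ)/def2-TZVP the calculation gives 15.7 kcal/mol for the ethyl member and 14.5 kcal/mol for the hydrogen member: the two lie 1.2 kcal/mol apart, and the hydrogen member has the lower barrier.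

The barriers move by +0.6 kcal/mol for the ethyl member and by 0.0 kcal/mol for the hydrogen member between B3LYP-D3(BJ)/def2-SVP and B3LYP-D3(BJ)/def2-TZVP; the gap between the two, counted as the hydrogen member's barrier less the ethyl member's, changes from -0.6 kcal/mol to -1.2 kcal/mol, by 0.6 kcal/mol.

For the 311 pairs counted in this class, which 235 reactions make up, the same change of level moves a barrier by 0.3 kcal/mol in the median and a pair's gap by 0.3 kcal/mol, sizes without sign; eight of ten gaps move by 0.7 kcal/mol or less; among the 175 pairs with a called gap at B3LYP-D3(BJ)/def2-SVP the order is the same at B3LYP-D3(BJ)/def2-TZVP for 144, the other way round for none and too close to call for 31; this pair is among those counted.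

For a further pair of this class, take the gap at B3LYP-D3(BJ)/def2-SVP as the estimate of the gap at B3LYP-D3(BJ)/def2-TZVP, usually to within 0.7 kcal/mol; a single barrier moves no further here than a gap: 0.3 kcal/mol in the median against 0.3 kcal/mol; these numbers leave aside how near either level comes to the truth.

Here the gap moves by 0.6 kcal/mol, which is within the allowance of 0.7 kcal/mol; the order of the two is too close to call at B3LYP-D3(BJ)/def2-SVP and called at B3LYP-D3(BJ)/def2-TZVP, with the hydrogen member the lower.

How often such an estimate holds was counted on some computed cases of the class; for further cases it may hold less often.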